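The methoxymethyl member: `COC[C:8]#[N+:7][S-:6].FC(F)(F)[C:2]#[CH:1]>>COC[c:8]1[n:7][s:6][c:2](C(F)(F)F)[cH:1]1`

The 3,5-difluorophenyl member: `Fc1cc(F)cc([C:8]#[N+:7][S-:6])c1.FC(F)(F)[C:2]#[CH:1]>>Fc1cc(F)cc(-[c:8]2[n:7][s:6][c:2](C(F)(F)F)[cH:1]2)c1`

Taken from left to right as drawn, the one reaction is a 1,3-dipolar cycloaddition of a nitrile sulfide to an alkyne and so is the other.

Same in both members: the alkyne on the left-hand side, with the trifluoromethyl group on C2 and a hydrogen on C1. Also shared is the three-atom chain of the other left-hand molecule: C8 triple-bonded to N7, N7 carrying a formal positive charge, and S6 at the end of the chain with a formal negative one.

The right-hand side of each member is a single molecule. It has a five-membered ring. Going round that ring, the atoms are C8, N7, S6, C2, C1, and the formal charges are gone. Two bonds form, the same two in both members: C8-C1 and S6-C2. None of the bonds between labelled atoms is gone. C8-N7 and C1-C2, triple on the left-hand side, are ring bonds on the right-hand side.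

The one change between members is the group on C8. In the methoxymethyl member it is bonded through its methylene carbon, with the oxygen one atom out and the methyl at the end. In the 3,5-difluorophenyl member it is a phenyl ring bonded through one ring carbon, with fluorines on the two positions meta to that carbon. On both sides of each reaction the group sits directly on C8, an atom whose bonds change: C8 is one end of the new C8-C1 bond and one end of C8-N7. From S6 and C2, the ends of the other new bond, C8 is two ring bonds away.

Either member's reaction energy is a difference between the separate, relaxed molecules of the two sides: right-hand side less left-hand side; the reaction energies compared are electronic ones, from the single level B3LYP-D3(BJ)/def2-SVP; structures are not part of the comparison: reactants and products are the gas-phase ones in both media; two reaction energies within 1.0 kcal/mol of each other are too close to call; otherwise the more negative one is named as the lower. The methoxymethyl member has a reaction energy of -87.8 kcal/mol in the gas phase, the 3,5-difluorophenyl member one of -85.8 kcal/mol: a difference of 2.0 kcal/mol, and the methoxymethyl member lies lower. Taken in a conductor-like polarizable continuum model of toluene, the reaction energy is -85.4 kcal/mol in the methoxymethyl member's case and -84.2 kcal/mol in the 3,5-difluorophenyl member's: a difference of 1.2 kcal/mol, and the methoxymethyl member lies lower. Subtracting the methoxymethyl member's reaction energy from the 3,5-difluorophenyl member's gives the energy of a formal exchange: the 3,5-difluorophenyl member's reaction forwards, the methoxymethyl member's backwards. The shifts from the gas phase to the conductor-like model of toluene are +2.4 kcal/mol (the methoxymethyl member) and +1.6 kcal/mol (the 3,5-difluorophenyl member); the difference between the two changes by 0.8 kcal/mol, from +2.0 kcal/mol to +1.2 kcal/mol. In this class, where 363 pairs of 281 reactions are counted, signs aside, the median is 1.8 kcal/mol for a reaction energy's shift and 0.2 kcal/mol for a difference's change, and 0.6 kcal/mol bounds the change in eight pairs out of ten; for the 186 pairs that can be ranked in the gas phase, the ranking in the conductor-like model of toluene is the same in 176, reversed in none and too close to call in 10; this pair was itself counted. If the pair is a new one of this class, take the difference as it stands in the gas phase and use that value in the conductor-like model of toluene: eight pairs out of ten stay within 0.6 kcal/mol; of the 186 ranked pairs the ranking survives in 176; one reaction energy alone shifts by 1.8 kcal/mol in the median, at least double the 0.2 kcal/mol of a difference; the 0.6 kcal/mol reflects how the differences scatter, not how accurate the continuum model is. The rule, applied to this pair, misses by 0.8 kcal/mol, outside the 0.6 kcal/mol allowed; the ranking is the same both times: the methoxymethyl member lies lower in the gas phase and in the conductor-like model of toluene.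

How often such an estimate holds was counted on some computed cases of the class; for further cases it may hold less often.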